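A: Start at the reactant end of the path, with the azide on the left of `COC(=O)c1ccc(/[CH:6]=[CH:4]/[CH2:1][N:2]=[N+:5]=[N-:9])cc1>>COC(=O)c1ccc([C@@H:6]([CH:4]=[CH2:1])[N:9]=[N+:5]=[N-:2])cc1`.

B: Read the chain for me.

A: C6 bears the benzene ring, whose other substituent, the ester group, stands at the para position. C6 is doubly bonded to C4, drawn trans, and C4 is singly bonded to C1, a methylene carbon. C1 carries the azide through N2; then come N5, with the formal positive charge, and N9, with the formal negative one.

B: And on the right?

A: The azide now stands on C6, attached through N9, and N2 is the terminal nitrogen with the formal negative charge. C1 and C4 make up the vinyl group, and C6 is a stereocentre. N5 is the central nitrogen on both sides, and N2-N5 and N5-N9 are drawn double on both sides. The benzene ring and the ester group are drawn alike throughout.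

B: Which bonds change, then?

A: N9-C6 forms and N2-C1 breaks. C1-C4 rises to a double bond, and C4-C6 drops to a single bond.

B: What kind of step is that?

A: As drawn, from left to right, this step is a [3,3]-sigmatropic shift of an allylic azide (Winstein rearrangement).

B: Let us follow it along the path. What are our conventions?

A: Bond orders are Wiberg bond orders in the IAO basis. What follows is electronic energy at B3LYP-D3(BJ)/def2-SVP in the gas phase wherever nothing else is named, with each barrier counted from the minimum at the reactant end of the path.

B: Where does the transition state lie?

A: The transition state comes at 51% of the stretch of the path in which the bonds change. Watch N9-C6 and N2-C1: at 50% of the stretch of the path in which the bonds change the electronic energy at B3LYP-D3(BJ)/def2-SVP in the gas phase is 25.7 kcal/mol above the minimum at the reactant end of the path, with N9-C6 at 2.14 Å (bond order 0.33), N2-C1 at 2.23 Å (0.29).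

B: How high is the barrier?

A: The path has a barrier of 25.7 kcal/mol in electronic energy above the minimum at the reactant end of the path at B3LYP-D3(BJ)/def2-SVP in the gas phase. Beside it stands a barrier of 28.2 kcal/mol in electronic energy above the minimum at the reactant end of the path at ωB97M-V/def2-TZVP//B3LYP-D3(BJ)/def2-SVP in the gas phase.

B: How far have the forming and breaking bonds come at the transition state?

A: The two forming and breaking bonds have made 54% of their change in bond order at the transition state, on average: by that measure (under 40% early, over 60% late) it is central; where it lies on the way, in per cent of the stretch, is another measure.

B: Do N9-C6 and N2-C1 change together, or one after the other?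

A: Along the path N9-C6 lags behind N2-C1. N2-C1 is half changed at 35% of the stretch of the path in which the bonds change, while N9-C6 is half changed at 62% of that stretch. Along the path the bonds change in one stage.

B: What remains of N2-C1 toward the far side of the stretch, and what has N9-C6 become?

A: Stay with N9-C6 and N2-C1: at 98% of the stretch of the path in which the bonds change the electronic energy at B3LYP-D3(BJ)/def2-SVP in the gas phase is 12.7 kcal/mol above the minimum at the reactant end of the path, with N9-C6 at 1.55 Å (bond order 0.86), N2-C1 at 2.80 Å (0.03). At 98% of that stretch the path is not yet at its end: the energy there lies 8.2 kcal/mol above the minimum at the product end of the path. The calculation gives a reaction energy of 4.5 kcal/mol in electronic energy between the minima at the two ends of the path at B3LYP-D3(BJ)/def2-SVP in the gas phase.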